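The bonds that have to be broken in `CCC[C:3]1=[C:2](Cl)[CH2:4][C:6](=[O:7])[CH2:5]1>>CCC[C:3]([C:2](Cl)=[CH2:4])=[CH2:5].[C-:6]#[O+:7]` are C4-C6 and C5-C6. The step drawn here, read from left to right, is a cheletropic loss of carbon monoxide from a cyclic ketone to a diene.

What are you looking at on the left? The reactant is a ketone with a five-membered ring, and that ring carries one carbon-carbon double bond. C6 is the carbonyl carbon, double-bonded to O7, and its two ring neighbours are the methylene carbons C4 and C5. C4 is joined to C2, which carries a chlorine atom. C5 is joined to C3, which carries a propyl chain. C2 and C3 are the two ends of the ring's double bond.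

What happens at C6? C4-C6 breaks and C5-C6 breaks in the same step, and C6 leaves the ring with O7 as carbon monoxide, `[C-:6]#[O+:7]`. C6-O7, drawn as a double bond in the ketone, is a triple bond in carbon monoxide, with a formal negative charge on C6 and a formal positive charge on O7.

And what becomes of the other four ring carbons? C4-C2 rises to a double bond, C3-C5 rises to a double bond, and C2-C3 drops to a single bond. The ring is gone: you now have the open-chain diene `[CH2:4]=[C:2](Cl)[C:3](=[CH2:5])CCC`, with methylene ends at C4 and C5, chlorine on C2 and the propyl chain on C3. Is any pair of atoms newly joined? None is: every bond that gains order links atoms already bonded in the reactant.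

Both barriers are electronic energies in the gas phase, counted from the reactant at its lowest located minimum, on geometries from B3LYP-D3(BJ)/def2-SVP. Between M06-2X/def2-TZVP and ωB97M-V/def2-TZVP this step's barrier moves by +2.2 kcal/mol: from 55.9 kcal/mol to 58.1 kcal/mol. The class's own record, 378 steps computed alike: a median move of +2.4 kcal/mol, eight of ten from +2.0 kcal/mol to +2.7 kcal/mol: this step lies inside that span. The barrier at M06-2X/def2-TZVP with the class's median added came within 0.4 kcal/mol of the barrier at ωB97M-V/def2-TZVP in eight of ten or more of these steps: allow for as much on a next step of the class. This step's own sum, 58.3 kcal/mol, misses its barrier at ωB97M-V/def2-TZVP by 0.2 kcal/mol: within the allowance.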